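The forecaster could see the structures and the bonds that change. It could see no number of the calculation. I begin with the same drawing: `O=C/C=C/[c:2]1ccc[c:8](OCc2c3ccccc3ccc2)[cH:9]1.[CH3:1]>>c1ccc2ccccc2c1CO[C:8]1[C@H:9]([CH3:1])[C:2](=CC=C1)/C=C/C=O`. As drawn, the step is an attack of a small carbon radical on a carbon of a six-membered aromatic ring.

I read the labels one at a time. C1 is the methyl carbon. C9 carries a hydrogen and sits between C2 and C8. C2 bears the aldehyde chain. C8 bears the naphthylmethoxy group. C9-C1 forms. No bond breaks. C8-C9 and C2-C9 each drop to a single bond in the product.

Now the forecaster's reasoning. The forecaster reasoned that addition to an unsubstituted benzene ring would serve as the reference. It reasoned that the new radical would carry spin on both ring neighbours of C9. The spin should then spread from C2 through the alkene into the aldehyde group. The oxygen lone pair at C8 should stabilise the spin as well. Some of this stabilisation should be felt at the saddle point. The forecaster argued that the enal would add a small polar benefit with the mildly nucleophilic methyl radical. The forecaster concluded that the barrier would come in below the benzene reference. The forecaster expected a C9-C1 distance at the saddle point typical of methyl addition to unsaturated carbon. It reasoned that the lower barrier would make that distance slightly long.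

I turn to the calculation. Energies are gas-phase electronic energy, measured from the separate molecules. The origin of both geometries and energies is OrbMol v2, a neural network potential.

Energy comes next. The step has a reaction energy of -27.7 kcal/mol between the isolated, relaxed molecules of the two sides. Addition at C9 faces a 3.1 kcal/mol barrier. The blind forecast of 6.0 kcal/mol for the barrier proved 2.9 kcal/mol too high. One starting conformer stands behind the barrier.

Now the geometry. I take the ring bonds one at a time. The calculation yields C8-C9 at 1.39 Å at the path's start, C8-C9 measuring 1.41 Å at the saddle point and C8-C9 measuring 1.50 Å at the path's end. For the other ring bond at C9, I find C2-C9 of length 1.39 Å at the reactant end, C2-C9 measuring 1.41 Å in the transition state and C2-C9 measuring 1.50 Å at the path's product end.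

The new bond remains. The optimised structures have C9-C1 measuring 1.55 Å at the end of the path and C9-C1 measuring 2.29 Å at the transition state. The guess of 2.33 Å for C9-C1 came out 0.04 Å too long. The potential stands in for ωB97M-V/def2-TZVPD. The energy of the separated reactants was raised by four tenths of a kcal/mol, a shift fitted to DFT on steps of this kind.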